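Two bonds have to be made in `COC(=O)C[N+:5](=[CH2:1])[O-:3].C/[CH:8]=[CH:7]/CO>>COC(=O)C[N:5]1[CH2:1][C@@H:7](CO)[C@H:8](C)[O:3]1`: C1-C7 and O3-C8. C1-N5 drops to a single bond. C7-C8 drops to a single bond. No atom leaves either partner.

The step drawn here, read from left to right, is a 1,3-dipolar cycloaddition of a nitrone to an alkene.

Reading the drawing the way I read any planned step, C1 is the methylene end of the nitrone, O3 carries the negative charge, and N5 carries the positive charge and the arm that ends in the ester group. On the alkene, C7 bears the hydroxymethyl group and C8 bears the methyl group. C1 joins C7 and O3 joins C8, so a five-membered ring closes through N5, C1, C7, C8 and O3. C7 and C8 are stereocentres in the product as drawn.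

What does this step cost, how much energy comes out of it, and how far does the cost differ when the same structures are scored at other levels?

The saddle point, endo in shape, and the minima on both sides were optimised at B3LYP-D3(BJ)/def2-SVP in gas phase; each other level here is a single point on those structures. Here the level is B3LYP-D3(BJ)/def2-SVP in the gas phase, energies are told in electronic energy and a barrier is measured from the separated molecules, save where something else is named. For the step as drawn, the calculation gives a barrier that comes to 7.1 kcal/mol above the separated molecules, in electronic energy at B3LYP-D3(BJ)/def2-SVP in the gas phase. Beside that barrier stands a -38.8 kcal/mol reaction energy between the separate, relaxed molecules of the two sides, in electronic energy at B3LYP-D3(BJ)/def2-SVP in the gas phase.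

Now I keep those structures and change the level, starting with B3LYP/def2-SVP. On the same geometries it yields a barrier that comes to 15.2 kcal/mol above the separated molecules, in electronic energy at B3LYP/def2-SVP//B3LYP-D3(BJ)/def2-SVP in the gas phase. With it comes a -31.0 kcal/mol reaction energy between the separate, relaxed molecules of the two sides, in electronic energy at B3LYP/def2-SVP//B3LYP-D3(BJ)/def2-SVP in the gas phase. In electronic energy in the gas phase, the change from B3LYP-D3(BJ)/def2-SVP to B3LYP/def2-SVP//B3LYP-D3(BJ)/def2-SVP raises the barrier, counted from the separated molecules, by 8.1 kcal/mol.

Next are two levels that share one basis set, ωB97X-D/6-311+G(d,p) and M06-2X/6-311+G(d,p). Taking the former, the same geometries yield a barrier that comes to 13.2 kcal/mol above the separated molecules, in electronic energy at ωB97X-D/6-311+G(d,p)//B3LYP-D3(BJ)/def2-SVP in the gas phase. Its partner figure is a -39.1 kcal/mol reaction energy between the separate, relaxed molecules of the two sides, in electronic energy at ωB97X-D/6-311+G(d,p)//B3LYP-D3(BJ)/def2-SVP in the gas phase. In electronic energy in the gas phase, the change from B3LYP-D3(BJ)/def2-SVP to ωB97X-D/6-311+G(d,p)//B3LYP-D3(BJ)/def2-SVP raises the barrier, counted from the separated molecules, by 6.1 kcal/mol.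

The other of the pair gives a barrier that comes to 12.2 kcal/mol above the separated molecules, in electronic energy at M06-2X/6-311+G(d,p)//B3LYP-D3(BJ)/def2-SVP in the gas phase. Alongside it stands a -41.7 kcal/mol reaction energy between the separate, relaxed molecules of the two sides, in electronic energy at M06-2X/6-311+G(d,p)//B3LYP-D3(BJ)/def2-SVP in the gas phase. In electronic energy in the gas phase, the change from B3LYP-D3(BJ)/def2-SVP to M06-2X/6-311+G(d,p)//B3LYP-D3(BJ)/def2-SVP raises the barrier, counted from the separated molecules, by 5.1 kcal/mol.

The final level on my list is ωB97M-V/def2-TZVP. There the calculation arrives at a barrier that comes to 13.5 kcal/mol above the separated molecules, in electronic energy at ωB97M-V/def2-TZVP//B3LYP-D3(BJ)/def2-SVP in the gas phase. For the whole step it has a -40.8 kcal/mol reaction energy between the separate, relaxed molecules of the two sides, in electronic energy at ωB97M-V/def2-TZVP//B3LYP-D3(BJ)/def2-SVP in the gas phase. In electronic energy in the gas phase, the change from B3LYP-D3(BJ)/def2-SVP to ωB97M-V/def2-TZVP//B3LYP-D3(BJ)/def2-SVP raises the barrier, counted from the separated molecules, by 6.4 kcal/mol.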